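The reactant `CC(C)(C)O[C:6]([S:9][CH2:1][CH:8]=[CH2:7])=[CH2:3]` carries three groups on C6: a tert-butoxy group through oxygen, the terminal methylene carbon C3 through a double bond, and the sulfur S9. S9 in turn bears an allyl group, made of the methylene C1, the methine C8 and the terminal methylene C7. The six atoms C3, C6, S9, C1, C8 and C7 thus form an open chain whose two ends, C3 and C7, are both alkene termini. In the product `CC(C)(C)O[C:6](=[S:9])[CH2:3][CH2:7][CH:8]=[CH2:1]` these ends are joined and the sulfur has let go of the allyl group. C3-C7 forms. S9-C1 breaks. C6-S9 rises to a double bond and so does C1-C8. C3-C6 drops to a single bond and so does C8-C7. At the transition state the reacting atoms form a ring of six atoms in a boat shape.

From the structures one would expect a sigmatropic shift of the allyl group from sulfur to carbon. The forecaster reasoned that such a shift passes through a single cyclic transition state, so that the path would run in one stage with no intermediate. The forecaster judged the driving force to be moderate, since the thiocarbonyl group that forms was thought to be a weaker gain than a carbonyl group would be. With such a driving force the transition state was expected to be central. The forecaster argued that the carbon-sulfur bond is weak and long, so that its cleavage should advance ahead of the making of the carbon-carbon bond. For the height of the climb, the forecaster thought that the boat arrangement should cost something over a chair, while the soft sulfur bond should ease the ring. A barrier estimate was guessed from these two considerations.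

Two conventions come before the numbers. In what follows, energies are given in electronic energy at B3LYP-D3(BJ)/def2-SVP in the gas phase, unless something else is named, and a barrier is counted from the minimum at the reactant end of the path. Further, bond orders are Wiberg bond orders in the IAO basis and charges are IAO charges.

The place to look at the reactant end is the gap between the two alkene termini and the link from sulfur to the allyl methylene: 2% into the stretch of the path in which the bonds change, the electronic energy at B3LYP-D3(BJ)/def2-SVP in the gas phase stands at 8.4 kcal/mol above the minimum at the reactant end of the path; C3-C7 is 2.90 Å long (bond order 0.03), S9-C1 is 1.93 Å long (0.88). Next to ask is where the top of the path stands, and the transition state lies at 49% of the stretch of the path in which the bonds change. The computed top of the path corresponds to a barrier of 19.1 kcal/mol in electronic energy above the minimum at the reactant end of the path at B3LYP-D3(BJ)/def2-SVP in the gas phase. On the same geometries, a second treatment yields a barrier of 26.7 kcal/mol in electronic energy above the minimum at the reactant end of the path at ωB97M-V/def2-TZVP//B3LYP-D3(BJ)/def2-SVP in the gas phase. As to the height, the blind forecast of 30.0 kcal/mol for the barrier in electronic energy above the minimum at the reactant end of the path at B3LYP-D3(BJ)/def2-SVP in the gas phase lies 10.9 kcal/mol over the calculated value. The blind forecast that the transition state would be central holds: judged by how far the bond changes have come, the transition state is central.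

How do the two sigma bonds share the path? S9-C1 is half changed at 47% of the stretch of the path in which the bonds change, and C3-C7 is half changed at 60% of that stretch. On the sequence of these two bonds, the blind forecast that S9-C1 would change before C3-C7 along the path has the numbers leaning its way: they put S9-C1 ahead, though not by enough on every measure for a firm call. Regarding the number of stages, the forecast that the path would run in one stage holds: along the path the bonds change in one stage.

What remains is the product end, where the same two distances are read again: 99% into the stretch of the path in which the bonds change, the electronic energy at B3LYP-D3(BJ)/def2-SVP in the gas phase stands at 4.6 kcal/mol below the minimum at the reactant end of the path; C3-C7 is 1.62 Å long (bond order 0.92), S9-C1 is 2.77 Å long (0.05).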